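Question: for the addition of `CC=[N+]=[N-]` to `CC1=CC1`, state what happens in the step and how high its barrier is at each level of theory applied to it.

Answer. Start from the structures as drawn. In `C[CH:3]=[N+:1]=[N-:6]` the carbon C3 carries a methyl group and one hydrogen, and it is joined to N1, which bears the formal positive charge. N1 is joined in turn to the terminal N6, which bears the formal negative charge. In `C[C:2]1=[CH:9]C1` the atoms C2 and C9 share the double bond of a three-membered ring. C2 carries a methyl group, C9 carries a hydrogen, and a methylene group closes the small ring between them. The product is `C[C@@H:3]1[N:1]=[N:6][C@:2]2(C)C[C@H:9]12`. Reading it against the two starting molecules, C3-C9 forms and N6-C2 forms, so the methyl-bearing carbon of the ring takes the nitrogen end and the hydrogen-bearing carbon takes the carbon end. C3-N1 drops to a single bond, and C9-C2 drops to a single bond as well. The three-membered ring is kept in the product and shares the C9-C2 edge with a new five-membered ring, in which N1 and N6 are drawn with a double bond between them. At the saddle point the reacting atoms C3, N1, N6, C2 and C9 form a ring of five atoms.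

The saddle point and the minima on both sides were optimised at B3LYP-D3(BJ)/def2-SVP, and every other level is a single point on those geometries. Two things are open. How high is the barrier at each of these levels? And by how much does each number differ from that of the geometry's own level?

As for the convention, what follows is electronic energy at B3LYP-D3(BJ)/def2-SVP in the gas phase wherever nothing else is named, with each barrier counted from the separated molecules. For the barriers, on the geometries optimised at B3LYP-D3(BJ)/def2-SVP, the saddle point's and those of the minima on both sides, the barrier in electronic energy above the separated molecules in the gas phase comes to 6.4 kcal/mol at B3LYP-D3(BJ)/def2-SVP, 13.1 kcal/mol at B3LYP/def2-SVP, 8.6 kcal/mol at B3LYP-D3(BJ)/def2-TZVP, 10.7 kcal/mol at M06-2X/def2-TZVP and 7.7 kcal/mol at PBE0-D3(BJ)/def2-TZVP.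

The reaction energies come next, in the same order of levels. At the geometry's own level the calculation finds a reaction energy in electronic energy between the separate, relaxed molecules of the two sides at B3LYP-D3(BJ)/def2-SVP in the gas phase that comes to -59.3 kcal/mol. The single point with the same basis set has a reaction energy in electronic energy between the separate, relaxed molecules of the two sides at B3LYP/def2-SVP//B3LYP-D3(BJ)/def2-SVP in the gas phase that comes to -52.8 kcal/mol. Then comes a reaction energy in electronic energy between the separate, relaxed molecules of the two sides at B3LYP-D3(BJ)/def2-TZVP//B3LYP-D3(BJ)/def2-SVP in the gas phase that comes to -55.4 kcal/mol. The fourth level yields a reaction energy in electronic energy between the separate, relaxed molecules of the two sides at M06-2X/def2-TZVP//B3LYP-D3(BJ)/def2-SVP in the gas phase that comes to -60.8 kcal/mol, and the fifth yields a reaction energy in electronic energy between the separate, relaxed molecules of the two sides at PBE0-D3(BJ)/def2-TZVP//B3LYP-D3(BJ)/def2-SVP in the gas phase that comes to -65.4 kcal/mol.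

Now the shifts of the barrier against the geometry's own level, level by level. Going from B3LYP-D3(BJ)/def2-SVP to B3LYP/def2-SVP//B3LYP-D3(BJ)/def2-SVP, in electronic energy in the gas phase, raises the barrier, counted from the separated molecules, by 6.6 kcal/mol. Going from B3LYP-D3(BJ)/def2-SVP to B3LYP-D3(BJ)/def2-TZVP//B3LYP-D3(BJ)/def2-SVP, in electronic energy in the gas phase, raises the barrier, counted from the separated molecules, by 2.2 kcal/mol. Going from B3LYP-D3(BJ)/def2-SVP to M06-2X/def2-TZVP//B3LYP-D3(BJ)/def2-SVP, in electronic energy in the gas phase, raises the barrier, counted from the separated molecules, by 4.2 kcal/mol. Going from B3LYP-D3(BJ)/def2-SVP to PBE0-D3(BJ)/def2-TZVP//B3LYP-D3(BJ)/def2-SVP, in electronic energy in the gas phase, raises the barrier, counted from the separated molecules, by 1.3 kcal/mol.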